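`CC/[CH:4]=[S+:7]/[O-:8].COC(=O)[C:3]#[C:6]C(F)(F)F`

I start with what is drawn. C4 carries an ethyl group and one hydrogen, and it is double-bonded to S7. S7 has a formal plus charge and carries O8, which has a formal minus charge. C3 and C6 share a triple bond. C3 bears the ester group and C6 bears the trifluoromethyl group. I write the step down: `CC/[CH:4]=[S+:7]/[O-:8].COC(=O)[C:3]#[C:6]C(F)(F)F>>CC[C@H:4]1[S:7][O:8][C:6](C(F)(F)F)=[C:3]1C(=O)OC`.

The step drawn here, read from left to right, is a 1,3-dipolar cycloaddition of a sulfine (a thiocarbonyl oxide) to an alkyne.

Two bonds form, C4-C3 and O8-C6. C4-S7 drops to a single bond. C3-C6 drops to a double bond. The product ring has five atoms.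

Now the forecast from the structures. The forecaster reasoned that the ester and trifluoromethyl groups left the alkyne strongly electron poor. The forecaster thought that donation from the sulfine into the alkyne would control the step. It expected moderate distortion on the way to the transition state, and it judged the sulfine a fairly reactive dipole. With such a partner the barrier should be low. The reaction energy should be strongly negative. The forecaster reasoned that trading the triple bond and the polarized carbon-sulfur double bond for two new single bonds and a carbon-carbon double bond would release much energy. The forecaster thought that the weak sulfur-oxygen single bond and the lost charge separation would temper that gain.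

I need a convention before any number. Barriers are counted from the separated molecules; unless something else is named they are given in electronic energy, in the gas phase, at ωB97M-V/def2-TZVP//B3LYP-D3(BJ)/def2-SVP.

I begin with the bare saddle point, and the calculation gives a 12.3 kcal/mol barrier in electronic energy above the separated molecules at ωB97M-V/def2-TZVP//B3LYP-D3(BJ)/def2-SVP in the gas phase. The blind forecast of 14.0 kcal/mol for the barrier in electronic energy above the separated molecules at ωB97M-V/def2-TZVP//B3LYP-D3(BJ)/def2-SVP in the gas phase was 1.7 kcal/mol too high, which counts as a hit.

I move to the next kind of energy and write down a 13.2 kcal/mol barrier in electronic energy with zero-point energy above the separated molecules at ωB97M-V/def2-TZVP//B3LYP-D3(BJ)/def2-SVP in the gas phase.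

The enthalpy of activation is the enthalpy difference between the transition state and the starting molecules: electronic energy plus zero-point energy, thermal energy and the pressure-volume term. For this step I note a 12.7 kcal/mol barrier in enthalpy above the separated molecules at ωB97M-V/def2-TZVP//B3LYP-D3(BJ)/def2-SVP in the gas phase.

Then comes a 28.0 kcal/mol barrier in free energy (harmonic, 1 atm) above the separated molecules at ωB97M-V/def2-TZVP//B3LYP-D3(BJ)/def2-SVP in the gas phase. The low modes get their own treatment, and I have a 28.1 kcal/mol barrier in free energy (low modes after Grimme, 1 atm) above the separated molecules at ωB97M-V/def2-TZVP//B3LYP-D3(BJ)/def2-SVP in the gas phase. I change the standard state and reach a 26.2 kcal/mol barrier in free energy (low modes after Grimme, 1 M) above the separated molecules at ωB97M-V/def2-TZVP//B3LYP-D3(BJ)/def2-SVP in the gas phase.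

Where does the count begin? I take the other starting point and get a 17.5 kcal/mol barrier in electronic energy above the complex of the two partners at ωB97M-V/def2-TZVP//B3LYP-D3(BJ)/def2-SVP in the gas phase. I keep that zero and change the kind of energy, which leaves me with an 18.9 kcal/mol barrier in free energy (low modes after Grimme, 1 M) above the complex of the two partners at ωB97M-V/def2-TZVP//B3LYP-D3(BJ)/def2-SVP in the gas phase.

I also want the gap between the two zeros. Counted from the complex of the two partners the barrier in electronic energy at B3LYP-D3(BJ)/def2-SVP in the gas phase is 9.2 kcal/mol higher than counted from the separated molecules. The depth of the complex is no sharp number here: in a double-zeta basis close partners borrow each other's basis functions, and that lowers both the complex and the transition state by a few kcal/mol against the separated molecules.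

Where does the step lead? The two sides show a reaction energy of -60.6 kcal/mol in electronic energy between the separate, relaxed molecules of the two sides at ωB97M-V/def2-TZVP//B3LYP-D3(BJ)/def2-SVP in the gas phase. The blind forecast of -40.0 kcal/mol for the reaction energy in electronic energy between the separate, relaxed molecules of the two sides at ωB97M-V/def2-TZVP//B3LYP-D3(BJ)/def2-SVP in the gas phase was 20.6 kcal/mol too high. The path shows a reaction energy of -55.4 kcal/mol in electronic energy between the minima at the two ends of the path at ωB97M-V/def2-TZVP//B3LYP-D3(BJ)/def2-SVP in the gas phase. The geometry method gives a reaction energy of -64.9 kcal/mol in electronic energy between the minima at the two ends of the path at B3LYP-D3(BJ)/def2-SVP in the gas phase.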